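Let us start with what stands on the board. The reactant `[H]/[N:4]=[CH:8]/[O:5][C:2](C)=O` has an acetyl group, its carbonyl carbon C2 bearing a methyl group and a carbonyl oxygen, tied through the single-bonded oxygen O5 to the carbon C8. C8 carries one hydrogen and is doubly bonded to N4, and N4 carries one hydrogen of its own. The product `C[C:2](=O)[NH:4][CH:8]=[O:5]` has the same acetyl group, now sitting on nitrogen, and C8 has become a formyl carbon.

So the acetyl group moves across from oxygen to nitrogen. The bond C2-N4 forms and the bond C2-O5 breaks. As drawn, O5-C8 rises to a double bond and C8-N4 drops to a single bond. At the saddle point the reacting atoms C2, O5, C8 and N4 form a ring of four atoms.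

We have the saddle point and the minima on either side of it, all optimised at B3LYP-D3(BJ)/def2-SVP; the other levels are single points on those geometries. What do we want to know from them? How high is the climb at the geometry's own level? What do the other two levels give for the same climb, and for the reaction energy? And what does the dispersion term do to the barrier?

We fix our convention before any energy goes on the board: unless something else is named, an energy here is an electronic energy at B3LYP-D3(BJ)/def2-SVP in the gas phase, and a barrier is counted from the minimum at the reactant end of the path.

For the climb, the calculation gives that the barrier in electronic energy above the minimum at the reactant end of the path in the gas phase, always with the saddle point and the minima on both sides as optimised at B3LYP-D3(BJ)/def2-SVP, comes to 20.9 kcal/mol at B3LYP-D3(BJ)/def2-SVP, 21.2 kcal/mol at B3LYP/def2-SVP and 24.3 kcal/mol at M06-2X/def2-TZVP.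

Now the two ends of the path. At the geometry's own level the calculation gives a reaction energy of -22.5 kcal/mol in electronic energy between the minima at the two ends of the path at B3LYP-D3(BJ)/def2-SVP in the gas phase. With the dispersion term left out we get a reaction energy of -22.3 kcal/mol in electronic energy between the minima at the two ends of the path at B3LYP/def2-SVP//B3LYP-D3(BJ)/def2-SVP in the gas phase. The third level yields a reaction energy of -19.0 kcal/mol in electronic energy between the minima at the two ends of the path at M06-2X/def2-TZVP//B3LYP-D3(BJ)/def2-SVP in the gas phase.

Then the shifts in the barrier. For the dispersion term, the calculation finds that at B3LYP-D3(BJ)/def2-SVP, in electronic energy, the D3(BJ) dispersion term moves the barrier, counted from the minimum at the reactant end of the path, by 0.3 kcal/mol, which counts as about the same. For the third level, in electronic energy in the gas phase, the change from B3LYP-D3(BJ)/def2-SVP to M06-2X/def2-TZVP//B3LYP-D3(BJ)/def2-SVP raises the barrier, counted from the minimum at the reactant end of the path, by 3.4 kcal/mol.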